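`CC(=O)OC[CH2:3][C:5](C)(C)[S@@:4](C)=[O:2]`

The bonds that have to be made and broken, H3-O2, H3-C3 and C5-S4, are read from the reaction as drawn, `CC(=O)OC[CH2:3][C:5](C)(C)[S@@:4](C)=[O:2]>>CC(=O)OC[CH:3]=[C:5](C)C.C[S:4][OH:2]`. As drawn, from left to right, this step is a sulfoxide syn elimination. The reactant is a sulfoxide and an acetate ester in one molecule. Its sulfur, S4, is drawn as a stereocentre and bears a methyl group, the doubly bonded O2 and C5. C5 carries two methyl groups besides S4 and is joined to C3. C3 is a methylene carbon: it holds H3 and one further hydrogen, and its remaining bond runs to the methylene carbon that bears the acetate oxygen. H3 passes from C3 to O2: H3-C3 breaks and H3-O2 forms. C5-S4 breaks, which separates the molecule into two products. C3-C5 rises to a double bond. One product is the alkene ester, in which C3 holds a single hydrogen and C5 two methyl groups. The other is a small sulfur compound: S4 with its methyl group, singly bonded to O2, which carries the former H3. One level serves throughout, B3LYP-D3(BJ)/def2-SVP, and the energies are electronic; no structure was relaxed in a solvent model: each such model acts on the gas-phase geometries as they are; a barrier is counted from the reactant at its lowest located minimum. For this step the calculation gives a barrier of 23.5 kcal/mol in a conductor-like polarizable continuum model of acetonitrile and of 22.6 kcal/mol in the SMD (solvation model based on density) continuum model of acetonitrile: the change of model shifts the barrier by -0.9 kcal/mol. Looking at all 117 counted steps of this class, the shift of the barrier has -0.7 kcal/mol as its median and -1.0 kcal/mol to -0.4 kcal/mol as the span of eight in ten; this step is not one of the counted; it lies within that span. With a further step of the class in view, the estimate of the barrier in the SMD model of acetonitrile is the value in the conductor-like model of acetonitrile less 0.7 kcal/mol; that estimate has a margin of 0.3 kcal/mol, the span's greatest distance from the median; the margin is on the shift alone, not on how true either model is. With this step's own numbers the rule reads 23.5 kcal/mol less 0.7 kcal/mol, or 22.8 kcal/mol; the barrier computed in the SMD model of acetonitrile is 22.6 kcal/mol, and that leaves 0.2 kcal/mol, inside the margin; had nothing been taken off, 0.9 kcal/mol would lie between the two. On the same geometries the more reliable ωB97M-V/def2-TZVP puts this step's gas-phase barrier 12.1 kcal/mol higher than B3LYP-D3(BJ)/def2-SVP does.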